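Which bonds have to be made and broken between the labelled atoms in `C/[N:7]=[CH:4]/[CH-:2][N+:6]#[C:9]c1ccc(C(F)(F)F)cc1>>C[n:7]1[cH:4][cH:2][n:6][c:9]1-c1ccc(C(F)(F)F)cc1`, and what barrier does the step carry?

As drawn, from left to right, this step is a ring closure of a C-imidoyl nitrile ylide to an imidazole.

C9-N7 is the one bond that has to be made, and no bond has to be broken outright. In the reactant, the five labelled atoms form an open chain in the order N7, C4, C2, N6, C9. N7 carries a methyl group and is drawn double-bonded to C4. C4 bears one hydrogen and is singly bonded to C2, which bears one hydrogen and the formal negative charge. N6 holds the formal positive charge and is drawn triple-bonded to C9. The other substituent on C9 is a phenyl ring, with a trifluoromethyl group para to the point of attachment. Neither N7 nor C9 carries a hydrogen. Joining these two chain ends closes a five-membered ring that contains all five labelled atoms. In a Kekulé drawing of the product, C4-N7 drops to a single bond and C2-C4 rises to a double bond. C9-N6 is drawn there as a double bond in place of the triple bond of the reactant. The product carries no formal charge on any atom. The new bond joins the nitrogen bearing the methyl group to the carbon bearing the phenyl ring, so these two substituents stand on adjacent ring atoms.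

Barriers are told in electronic energy, at B3LYP-D3(BJ)/def2-SVP; the structures are the gas-phase ones throughout, and a solvent model is laid on them in single-point calculations; each barrier stands above the reactant at its lowest located minimum. This step's barrier is 1.6 kcal/mol in the gas phase and 2.3 kcal/mol in a conductor-like polarizable continuum model of acetonitrile; that makes a shift of +0.7 kcal/mol. Looking at all 77 counted steps of this class, the shifts centre on a median of +0.9 kcal/mol, with eight of ten inside +0.5 kcal/mol to +1.3 kcal/mol; this step belongs to those counted and lies within that span. Where a further step of this class comes in, the barrier in the conductor-like model of acetonitrile is estimated as the one in the gas phase plus 0.9 kcal/mol; the margin that goes with the estimate is 0.4 kcal/mol (so far does the span reach from its median); such a margin leaves the continuum model's own error aside. Carried out on this step, the rule gives 1.6 kcal/mol plus 0.9 kcal/mol, that is 2.5 kcal/mol, while the conductor-like model of acetonitrile gives 2.3 kcal/mol, a distance of 0.2 kcal/mol, inside the margin; with nothing added the gap would be 0.7 kcal/mol.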